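`C/[N:6]=[N+:7](\C)[N-:3]C(=O)C(F)(F)F.CC(=O)O[CH:1]=[CH2:9]>>CC(=O)O[C@H:1]1[N:3](C(=O)C(F)(F)F)[N:7](C)[N:6](C)[CH2:9]1`

`COC(=O)[N-:3]/[N+:7](C)=[N:6]/C.CC(=O)O[CH:1]=[CH2:9]>>COC(=O)[N:3]1[N:7](C)[N:6](C)[CH2:9][C@@H:1]1OC(C)=O`

The pair shown is made of two reactions of a single class: each time, from left to right as drawn, a 1,3-dipolar cycloaddition of an azimine to an alkene.

Same in both members: the alkene, with C1 carrying the acetoxy group and C9 as its methylene end, and the azimine chain N6, N7, N3, with a methyl group on N6 and another on N7. Left-hand side, each time: two separate molecules, the azimine and the alkene. In the azimine as drawn, N6 and N7 share a double bond, N7 has the formal plus charge and N3 the formal minus charge. Right-hand side, each time: one neutral molecule with a five-membered ring of three nitrogens and two carbons. Going round that ring: C1, N3, N7, N6, C9, and back to C1.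

Bond changes, the same for both members: N6-C9 forms and N3-C1 forms; those are the new bonds. N6-N7 drops to a single bond, and C9-C1 drops to a single bond. The formal charges on N7 and N3 are gone on the right.

The one change of group is on N3: a trifluoroacetyl group in the trifluoroacetyl member, a methoxycarbonyl group in the methoxycarbonyl member, each bonded through its carbonyl carbon. On the left, that group is on the charged end of the azimine. On the right, it is on the ring atom N3, whose new neighbour is C1. It stands directly on an atom whose bonds change, on both sides. N6 and C9, the atoms of the other new bond, are the two ring atoms with no bond to N3.

Right-hand side less left-hand side, taken between the separate, relaxed molecules of the two sides: that is either member's reaction energy; a difference of 1.0 kcal/mol or less is too close to call; above that, the lower reaction energy is the more negative or less positive one; the four numbers rest on the structures optimised in the gas phase; the four reaction energies are electronic energies, computed at B3LYP-D3(BJ)/def2-SVP.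

The trifluoroacetyl member has a reaction energy of -50.0 kcal/mol in the gas phase, the methoxycarbonyl member one of -50.1 kcal/mol; with a difference of 0.1 kcal/mol no lower member is named.

The trifluoroacetyl member's reaction energy in a conductor-like polarizable continuum model of acetonitrile amounts to -42.4 kcal/mol, the methoxycarbonyl member's to -43.7 kcal/mol; the two differ by 1.3 kcal/mol, with the methoxycarbonyl member the lower.

The difference, the methoxycarbonyl member's reaction energy less the trifluoroacetyl member's, is itself a reaction energy: that of a formal exchange, the methoxycarbonyl member's reaction run forwards and the trifluoroacetyl member's run backwards.

Between the gas phase and the conductor-like model of acetonitrile the shifts in reaction energy are +7.6 kcal/mol for the trifluoroacetyl member, +6.4 kcal/mol for the methoxycarbonyl member; the difference between the two changes by 1.2 kcal/mol, from -0.1 kcal/mol to -1.3 kcal/mol.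

In this class, where 289 pairs of 214 reactions are counted, a reaction energy shifts by 6.1 kcal/mol in the median, a difference by 1.0 kcal/mol (sizes only); eight in ten differences change by 1.7 kcal/mol at most; ranking is possible in the gas phase for 224 pairs: in the conductor-like model of acetonitrile the ranking comes out the same in 193, opposite in 1, too close to call in 30; the pairs counted for the class include this pair.

For a pair of the class that was not counted, no correction is applied: the difference in the gas phase is taken over in the conductor-like model of acetonitrile, and eight times out of ten that misses by 1.7 kcal/mol or less; the ranking is kept in 193 of 224 ranked pairs; a difference changes by 1.0 kcal/mol in the median, a reaction energy on its own shifts by 6.1 kcal/mol: at least twice as much; agreement between the two settings is counted; the accuracy of the continuum model is a separate matter.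

Held against that rule, this pair's difference changes by 1.2 kcal/mol, within the rule's 1.7 kcal/mol; and a ranking is possible in the conductor-like model of acetonitrile (the methoxycarbonyl member lower) but not in the gas phase.

How often such an estimate holds was counted on some computed cases of the class; for further cases it may hold less often.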